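In `CC(C)/[CH:1]=[S+:5]/[O-:2].CC(C)O[CH:3]=[CH2:6]>>CC(C)O[C@H:3]1[O:2][S:5][C@H:1](C(C)C)[CH2:6]1` two new bonds have to be made, C1-C6 and O2-C3. No bond breaks as drawn: C1-S5 drops to a single bond, and C6-C3 drops to a single bond. The step drawn here, read from left to right, is a 1,3-dipolar cycloaddition of a sulfine (a thiocarbonyl oxide) to an alkene.

The sulfine `CC(C)/[CH:1]=[S+:5]/[O-:2]` carries its reacting atoms in a chain of three: C1, S5 and O2. C1 is double-bonded to S5, and S5 is single-bonded to O2. S5 carries a formal positive charge and O2 a formal negative charge, and the drawing fixes the geometry about the C1-S5 double bond. C1 bears one hydrogen and an isopropyl group; S5 and O2 bear no further substituent. The alkene `[CH2:6]=[CH:3]OC(C)C` has its double bond between C3 and C6. C6 is a methylene end with two hydrogens. C3 bears one hydrogen and the oxygen of an isopropoxy group, so an ether oxygen stands directly on a reacting carbon.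

The two molecules join end to end: C1 of the sulfine bonds to C6, the methylene end of the alkene, and O2 bonds to C3, the carbon that carries the isopropoxy group. S5 stays between C1 and O2. The product `CC(C)O[C@@H:3]1[CH2:6][C@@H:1](C(C)C)[S:5][O:2]1` is a saturated ring of five atoms, running from C1 through S5, O2, C3 and C6 and back to C1. The S5-O2 link is drawn as a single bond on both sides of the arrow, and the two formal charges are absent from the product. C3 now stands between two oxygens, O2 in the ring and the isopropoxy oxygen outside it, and keeps its hydrogen. C1 stands between S5 and C6 and keeps its hydrogen and its isopropyl group. C6 is now a ring methylene, flanked by C1 and C3, the two carbons that carry the substituents. C1 and C3 are stereocentres in the product, and the drawing specifies the configuration of each. At the saddle point the reacting atoms C1, C6, C3, O2 and S5 form a ring of five atoms, and the arrangement is exo.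

At B3LYP-D3(BJ)/def2-SVP in the gas phase: electronic energies, counted from the complex of the two partners; a bond's progress is the share made of its change in Wiberg bond order between the path's two ends. 11.9 kcal/mol up to the saddle point, -40.7 kcal/mol from end to end of the path. The saddle point has C1-C6 at 2.15 Å (bond order 0.41) and O2-C3 at 2.46 Å (bond order 0.18). The 299 steps of its class, computed alike, have a median of 37% for how far the two forming bonds have come at the saddle point, and eight of ten lie between 33% and 39%; here it is 29% on the mean: this step lies under the lower end of that span. Halved at the median of their reaction energies, -30.6 kcal/mol, these steps show a median of 36% at the saddle points of the more downhill half and of 38% in the other half: in this class the bonds have come less far at the saddle points of the more downhill steps; this step is of the more downhill half. Beside two other classes computed alike, from the most downhill on, each with its median reaction energy and the median of how far the bonds have come at its saddle points: 410 steps of the kind a 1,3-dipolar cycloaddition of a nitrile sulfide to an alkene: -33.6 kcal/mol, 27%; this step's own class, 299 steps: -30.6 kcal/mol, 37%; 128 steps of the kind a loss of dihydrogen from a five-membered ring (a 1,4-elimination across the ring): +10.1 kcal/mol, 47%. A next step of this step's class has 4 points to allow for around the class's median: eight of ten or more of its steps keep within that; less far the more downhill that next step is. The def2-SVP basis is too small for the bonds of oxidised sulfur. With the geometries unchanged, a better level, ωB97M-V/def2-TZVP, gives this step a barrier of 19.8 kcal/mol and a reaction energy of -34.5 kcal/mol. At ωB97M-V/def2-TZVP the median reaction energy for this step's class would be about -27 kcal/mol in place of -30.6 kcal/mol. At ωB97M-V/def2-TZVP the median reaction energy for the 1,3-dipolar cycloaddition of a nitrile sulfide to an alkene would be about -44 kcal/mol in place of -33.6 kcal/mol.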